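The reactant `C[C:6]1=[C:1](Br)[CH2:5][S:9](=O)(=O)[CH2:8]1` is a five-membered ring with one sulfur atom in it and two oxygen atoms on that sulfur. S9 is flanked by the methylene carbons C5 and C8. The remaining ring atoms, C1 and C6, share the ring's one carbon-carbon double bond. C1 bears the bromine and C6 bears the methyl group. Each substituent therefore sits next to a carbon bonded to sulfur: the bromine beside C5, the methyl group beside C8. The products are sulfur dioxide, `O=[S:9]=O`, and the open diene `[CH2:8]=[C:6](C)[C:1](=[CH2:5])Br`, with C5 and C8 as its methylene ends. Two bonds must break, C5-S9 and C8-S9. As drawn, C5-C1 and C6-C8 rise to double bonds, and C1-C6 drops to a single bond.

From these structures one would expect a single concerted extrusion of sulfur dioxide. The forecaster reasoned that both bonds to sulfur would break through one transition state. It expected no intermediate on the path, which would then run in one stage. The forecaster argued that conjugation in the growing diene would pay for only part of the cleavage of two strong bonds to sulfur. It thought that thermal activation would be needed. The forecaster concluded that the methyl group and the bromine together would lower the barrier a little relative to the unsubstituted ring. On the sequence, the forecaster reasoned that the bromine on C1 would weaken the neighbouring C5-S9 bond by inductive withdrawal. It expected the methyl group on C6 to make C8 the more electron-rich end, and that end should keep its bond to sulfur slightly longer. C5-S9 should therefore lead. The forecaster pictured carbon-sulfur distances at the transition state stretched past the bonded range yet short of separation, and it expected a central transition state.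

Two conventions apply from here on. Throughout, energies are given in electronic energy at B3LYP-D3(BJ)/def2-SVP in the gas phase, unless something else is named, and a barrier is counted from the minimum at the reactant end of the path. Likewise, by bond order is meant the Wiberg bond order in the IAO basis.

How many stages does the path have? The blind forecast that the path would run in one stage holds: the path runs in one stage.

On the way up, the two bonds to sulfur are the ones to look at. In the calculation, 25% into the stretch of the path in which the bonds change, the electronic energy at B3LYP-D3(BJ)/def2-SVP in the gas phase stands at 14.8 kcal/mol above the minimum at the reactant end of the path; C5-S9 is 1.99 Å long (bond order 0.62), C8-S9 is 2.10 Å long (0.56).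

Where does the transition state lie? The transition state lies at 51% of the stretch of the path in which the bonds change. The blind forecast that the transition state would be central holds: judged by how far the bond changes have come, the transition state is central.

How high is this saddle point? The calculation gives a 21.7 kcal/mol barrier in electronic energy above the minimum at the reactant end of the path at B3LYP-D3(BJ)/def2-SVP in the gas phase. Beside this figure stands a 35.8 kcal/mol barrier in electronic energy above the minimum at the reactant end of the path at ωB97M-V/def2-TZVP//B3LYP-D3(BJ)/def2-SVP in the gas phase. Regarding the height of the barrier, the blind forecast of 34.0 kcal/mol for the barrier in electronic energy above the minimum at the reactant end of the path at B3LYP-D3(BJ)/def2-SVP in the gas phase was 12.3 kcal/mol too high.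

Past the saddle point the same two bonds stay in view. There, 74% into the stretch of the path in which the bonds change, the electronic energy at B3LYP-D3(BJ)/def2-SVP in the gas phase stands at 17.1 kcal/mol above the minimum at the reactant end of the path; C5-S9 is 2.50 Å long (bond order 0.17), C8-S9 is 2.64 Å long (0.12).

Do the two carbon-sulfur bonds change together or one after the other? C5-S9 reaches half of its change at 51% of the stretch of the path in which the bonds change, and C8-S9 reaches half of its change at 44% of that stretch. As for the sequence, the blind forecast that C5-S9 would change before C8-S9 along the path has the numbers leaning against it: they put C8-S9 ahead, though not by enough on every measure for a firm call.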